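The alkene `C[C:4](C(F)(F)F)=[CH2:7]` carries a methyl group and a trifluoromethyl group on C4, and its other end, C7, is a methylene carbon with two hydrogens. The nitrile ylide `[CH:8]#[N+:6][CH2-:9]` has no substituent: C8 bears one hydrogen and is triply bonded to N6, which has the formal plus charge, and C9 is a methylene carbon with the formal minus charge. The step as drawn is `[CH:8]#[N+:6][CH2-:9].C[C:4](C(F)(F)F)=[CH2:7]>>C[C@:4]1(C(F)(F)F)[CH:8]=[N:6][CH2:9][CH2:7]1`. The step drawn here, read from left to right, is a 1,3-dipolar cycloaddition of a nitrile ylide to an alkene. Two bonds form: C8-C4 joins the hydrogen-bearing end of the ylide to the substituted alkene carbon, and C9-C7 joins the methylene end of the ylide to the methylene end of the alkene. C4-C7 drops to a single bond. The new five-membered ring of `C[C@:4]1(C(F)(F)F)[CH:8]=[N:6][CH2:9][CH2:7]1` contains C4, C8, N6, C9 and C7; C4 is now a stereocentre bearing the methyl group and the trifluoromethyl group, C8 is doubly bonded to N6, and C9 is bonded to C7.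
Barriers from the separated molecules, in electronic energy, in the gas phase, on geometries optimised at B3LYP-D3(BJ)/def2-SVP. 2.5 kcal/mol at B3LYP-D3(BJ)/def2-SVP, 4.7 kcal/mol at B3LYP-D3(BJ)/def2-TZVP: this step's barrier moves by +2.2 kcal/mol between the two. Over 105 steps of the class, computed alike, that change has a median of +1.8 kcal/mol; its middle eight tenths run from +1.4 kcal/mol to +2.2 kcal/mol: this step lies at the upper edge of that span. What carries over to a next step computed alike is the barrier at B3LYP-D3(BJ)/def2-SVP plus the class's median, with an allowance of 0.4 kcal/mol, as an estimate of the barrier at B3LYP-D3(BJ)/def2-TZVP: eight of ten or more of the counted steps lay inside. This step's own barriers, 2.5 kcal/mol at B3LYP-D3(BJ)/def2-SVP and 4.7 kcal/mol at B3LYP-D3(BJ)/def2-TZVP, differ by 2.2 kcal/mol; with the median added the sum reads 4.3 kcal/mol and misses by 0.4 kcal/mol: within the allowance. This step is one of the 105 steps counted.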